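`COC(=O)C[N+:7](=[CH2:2])[O-:9].C1C[CH:1]=[CH:8]O1>>COC(=O)C[N:7]1[CH2:2][C@@H:8]2OCC[C@@H:1]2[O:9]1`

`C1CC1[N+:7](=[CH2:2])[O-:9].C1C[CH:1]=[CH:8]O1>>C1C[C@H:1]2[O:9][N:7](C3CC3)[CH2:2][C@H:8]2O1`

The two reactions drawn here belong to one class: read from left to right, each is a 1,3-dipolar cycloaddition of a nitrone to an alkene.

The single change between the two structures is the group on N7: in the (methoxycarbonyl)methyl member a methylene links N7 to a methyl ester, and in the cyclopropyl member one carbon of a three-membered ring is bonded directly to N7. Each nitrone is an open chain of three atoms, C2, N7 and O9, with a double bond between C2 and N7, a formal positive charge on N7 and a formal negative charge on O9. The alkene in both reactions is dihydrofuran, a five-membered ring of four carbons and one oxygen, in which C8 of the double bond C8-C1 is attached to the ring oxygen. Two bonds form, C2-C8 and O9-C1. C2-N7 drops to a single bond, and C8-C1 drops to a single bond. The varied group stands on N7, the middle atom of the dipole, which is bonded directly to C2 and O9, the two nitrone atoms that receive the new bonds. Each product is a fused bicycle: a new five-membered ring of O9, N7, C2, C8 and C1 shares C8-C1 with the ring from dihydrofuran, and N7 retains its group.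

The geometries come from B3LYP-D3(BJ)/def2-SVP for both levels; electronic energy and the gas phase apply to every barrier here; the zero of both barriers is the separated molecules; at 1.0 kcal/mol or less a gap counts as too close to call.

At B3LYP-D3(BJ)/def2-SVP the calculation gives 5.9 kcal/mol for the (methoxycarbonyl)methyl member and 9.8 kcal/mol for the cyclopropyl member, a gap of 3.9 kcal/mol with the (methoxycarbonyl)methyl member as the lower.

At B3LYP-D3(BJ)/def2-TZVP one finds a barrier of 11.5 kcal/mol for the (methoxycarbonyl)methyl member and of 14.7 kcal/mol for the cyclopropyl member; the gap is 3.2 kcal/mol, and the lower barrier is the (methoxycarbonyl)methyl member's.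

Between B3LYP-D3(BJ)/def2-SVP and B3LYP-D3(BJ)/def2-TZVP the two barriers move by +5.6 kcal/mol (the (methoxycarbonyl)methyl member) and +4.9 kcal/mol (the cyclopropyl member); with its sign, as the cyclopropyl member's barrier less the (methoxycarbonyl)methyl member's, the gap reads +3.9 kcal/mol and then +3.2 kcal/mol: a move of 0.7 kcal/mol.

Among 436 counted pairs that 554 reactions of the class form, the sizes of the moves have these medians: 5.5 kcal/mol for a barrier, 0.5 kcal/mol for a gap; for eight of ten gaps the move is 1.0 kcal/mol or less; 321 of the pairs have a gap that is called at B3LYP-D3(BJ)/def2-SVP: at B3LYP-D3(BJ)/def2-TZVP the order is kept in 289 of these, turned round in 2 and too close to call in 30; the class's count takes in this pair too.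

With a further pair of the class in view, the gap at B3LYP-D3(BJ)/def2-SVP stands for the gap at B3LYP-D3(BJ)/def2-TZVP, give or take 1.0 kcal/mol in eight cases of ten; the barriers themselves move at least twice as far: 5.5 kcal/mol in the median against 0.5 kcal/mol; none of these numbers says how accurate either level is.

This pair's gap moves by 0.7 kcal/mol, within the allowance of 1.0 kcal/mol; the order of the two holds, with the (methoxycarbonyl)methyl member the lower at B3LYP-D3(BJ)/def2-SVP as at B3LYP-D3(BJ)/def2-TZVP.

How often such an estimate holds was counted on some computed cases of the class; for further cases it may hold less often.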